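`C[C:5](=[O:6])[C@@H:4](c1ccncc1)[SiH3:8]`

Both ketones carry a silyl group on C4, and C4 is bonded to the carbonyl carbon C5, which bears a methyl group and the oxygen O6. The 4-pyridyl member, `C[C:5](=[O:6])[C@H:4]([SiH3:8])c1ccncc1`, has a 4-pyridyl ring on C4; the ethyl member, `CC[C@H]([SiH3])C(C)=O`, has an ethyl group there. That group is the one change, and it sits directly on an atom whose bond to silicon breaks. The step as drawn for the 4-pyridyl member is `C[C:5](=[O:6])[C@@H:4](c1ccncc1)[SiH3:8]>>C/[C:5]([O:6][SiH3:8])=[CH:4]\c1ccncc1`, and for the ethyl member `CC[C@H:4]([SiH3:8])[C:5](C)=[O:6]>>CC/[CH:4]=[C:5](\C)[O:6][SiH3:8]`. Si8-C4 breaks, Si8-O6 forms, C4-C5 rises to a double bond and C5-O6 drops to a single bond.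

The forecaster reasoned that C4 would take on carbanion-like character on the way to the transition state. The forecaster reasoned that the barrier would depend mainly on two things: how well the group on C4 could carry negative charge, and how far conjugation could stabilize the new double bond. The forecaster expected the 4-pyridyl ring to delocalize that charge out to its nitrogen and to conjugate with the new double bond. The ethyl group should offer no such conjugation. The forecaster expected the 4-pyridyl member to have the lower barrier and guessed the size of the gap.

Unless something else is named, an energy here is an electronic energy at ωB97M-V/def2-TZVP on geometries from B3LYP-D3(BJ)/def2-SVP in the gas phase, and a barrier is counted from the reactant at its lowest located minimum. On the computed ordering of the two members, the blind forecast that the 4-pyridyl member would have the lower barrier holds: the barrier in electronic energy above the reactant at its lowest located minimum at ωB97M-V/def2-TZVP//B3LYP-D3(BJ)/def2-SVP in the gas phase for the ethyl member, 27.2 kcal/mol, is higher than that for the 4-pyridyl member, 23.7 kcal/mol. The computed gap comes next: the blind forecast of 5.0 kcal/mol for the gap by which the 4-pyridyl member would lie below the other, both barriers taken in electronic energy above the reactant at its lowest located minimum at ωB97M-V/def2-TZVP//B3LYP-D3(BJ)/def2-SVP in the gas phase, came out 1.5 kcal/mol too large, which counts as a hit. In the calculation, the barrier in electronic energy above the reactant at its lowest located minimum at ωB97M-V/def2-TZVP//B3LYP-D3(BJ)/def2-SVP in the gas phase of the ethyl member lies 3.5 kcal/mol above that of the 4-pyridyl member.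

Now the transition states. Bond orders are Wiberg bond orders in the IAO basis, at B3LYP-D3(BJ)/def2-SVP. The changed group stands on C4. Si8-C4 is then the bond to ask about, and Si8-O6 beside it. At the transition state of the 4-pyridyl member, Si8-C4 and Si8-O6 are about equally far along. Across the pair, the two members are about the same in the Si8-O6 distance, the Si8-C4 distance, the mean share of their change in bond order that the two forming and breaking bonds have made and the synchronicity, all at the transition state. The transition state is central in both members.

The path ends at the products, `C/C(=C\c1ccncc1)O[SiH3]` for the 4-pyridyl member and `CC/C=C(\C)O[SiH3]` for the ethyl member. For the step as a whole, the reaction energy in electronic energy between the separate, relaxed molecules of the two sides at ωB97M-V/def2-TZVP//B3LYP-D3(BJ)/def2-SVP in the gas phase for the 4-pyridyl member, -9.7 kcal/mol, is lower than that for the ethyl member, -7.7 kcal/mol. For the barriers once more, the barrier in electronic energy above the reactant at its lowest located minimum at B3LYP-D3(BJ)/def2-SVP in the gas phase for the 4-pyridyl member, 26.4 kcal/mol, is lower than that for the ethyl member, 30.6 kcal/mol.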